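`C[Si](C)(C)O[C:6]([O:3][CH2:4][C:8]#[CH:2])=[CH2:5]`

The bond to make is C5-C2 and the bond to break is O3-C4, in this reaction: `C[Si](C)(C)O[C:6]([O:3][CH2:4][C:8]#[CH:2])=[CH2:5]>>C[Si](C)(C)O[C:6](=[O:3])[CH2:5][CH:2]=[C:8]=[CH2:4]`. In the reactant, C5 and C2 are not bonded to each other: C6, O3, C4 and C8 lie between them along the chain.

What does each of these atoms carry as drawn? C5 is the methylene end of a carbon-carbon double bond to C6. C6 bears two oxygens: O3 and the oxygen of the trimethylsilyloxy group. O3 links C6 to the methylene carbon C4. C4 is bonded to C8, and C8 is triple-bonded to C2, the alkyne end with its one hydrogen.

What happens to the other bonds in the same step? C6-O3 rises to a double bond, and C5-C6 drops to a single bond. C4-C8 rises to a double bond, and C8-C2 drops to a double bond.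

Which structure comes out? O3 ends as the carbonyl oxygen of a silyl ester, with the trimethylsilyloxy group still on C6. C5 is now a methylene carbon between C6 and C2. C2, C8 and C4 make up an allene, with C4 as its methylene end. No atom leaves and no hydrogen moves, so reactant and product are isomers.

What shape do the reacting atoms take on the way? At the saddle point C5, C6, O3, C4, C8 and C2 form a ring of six atoms.

How high is that saddle point?

No structure was relaxed in a solvent: each number there rests on single points at the gas-phase geometries and is set against the gas phase; energies are electronic, at B3LYP-D3(BJ)/def2-SVP, the barrier counted from the minimum at the reactant end of the path; 0.5 kcal/mol or less counts as about the same. The calculation gives this step a barrier of 18.1 kcal/mol in the gas phase. With the conductor-like model, acetonitrile raises the barrier by 1.0 kcal/mol; toluene raises it by 0.6 kcal/mol. With SMD, acetonitrile raises the barrier by 0.4 kcal/mol; toluene lowers it by 0.2 kcal/mol: both count as about the same as in the gas phase. Between the conductor-like model and SMD the barrier differs most for toluene: by 0.8 kcal/mol, SMD's being the lower.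

Charges are IAO charges. The labelled atoms are C5 and C6 of the reactant's carbon-carbon double bond, O3, C4, and C8 and C2 of its triple bond; at them C5-C2 forms, O3-C4 breaks, C6-O3 rises to a double bond, C5-C6 drops to a single bond, C4-C8 rises to a double bond and C8-C2 drops to a double bond. At the transition state the labelled atoms bear 0.14 e more charge, signs aside, than at the reactant end of the path. Of every 100 steps computed alike whose labelled atoms bear over 0.10 e more charge, signs aside, at the transition state, acetonitrile in the conductor-like model lowers the barrier in 64, leaves it about the same in 20 and raises it in 16: this step is one of the 16 with the higher barrier; in SMD acetonitrile leaves this step's barrier about the same.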